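`C=C/[CH:3]=[N+:7](/C)[CH2-:2].C/[CH:8]=[CH:1]\OC(F)(F)F`

In both reactions the partner of the alkene is the same molecule, `C=C/C=[N+](\[CH2-])C`, and the alkene carries a methyl group on C8. For the trifluoromethoxy member the reaction is drawn as `C=C/[CH:3]=[N+:7](/C)[CH2-:2].C/[CH:8]=[CH:1]\OC(F)(F)F>>C=C[C@@H:3]1[N:7](C)[CH2:2][C@H:8](C)[C@@H:1]1OC(F)(F)F`, and the cyanomethyl member differs from it in one group. In each member, C3-C1 and C2-C8 form, and C1-C8 and C3-N7 each drop to a single bond.

The change sits directly on a reacting atom: C1, one end of the new bond C3-C1. At that position `C/[CH:8]=[CH:1]\OC(F)(F)F` bears a trifluoromethoxy group and `C/[CH:8]=[CH:1]\CC#N` a cyanomethyl group. What does this exchange do to the barrier? What charge sits on C1 at the transition state, and what charge on C8, its neighbour in the alkene? Where does each step end?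

For the energies, energies are given in electronic energy at ωB97M-V/def2-TZVP//B3LYP-D3(BJ)/def2-SVP in the gas phase and a barrier is counted from the separated molecules, unless something else is named. In the calculation, going from the trifluoromethoxy member to the cyanomethyl member lowers the barrier in electronic energy above the separated molecules at ωB97M-V/def2-TZVP//B3LYP-D3(BJ)/def2-SVP in the gas phase by 2.8 kcal/mol, from 2.8 kcal/mol to 0.0 kcal/mol.

Now to the two transition states. The charges are IAO charges and the bond orders are of Wiberg's kind, in the IAO basis, at B3LYP-D3(BJ)/def2-SVP. As for the position on the path, the transition state is early in both members. C3-C1 is the bond that starts at the carbon bearing the varied group, and the inquiry begins there. At this atom, the charge on C1 at the transition state of the trifluoromethoxy member, -0.03 e, is more positive than that at the transition state of the cyanomethyl member, -0.18 e. The second new bond, C2-C8, ends at the carbon bearing the methyl group. At that atom, the charge on C8 at the transition state of the trifluoromethoxy member, -0.16 e, is more negative than that at the transition state of the cyanomethyl member, -0.13 e. For the two new bonds and the atoms on the other side of them, the two members are about the same in the share of its change in bond order that C3-C1 has made, the share of its change in bond order that C2-C8 has made, the charge on C3 and the charge on C2, all at the transition state.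

Both products hold a five-membered ring closed by C3-C1 and C2-C8, with N7 as one of its atoms. At this end of the step, the reaction energy in electronic energy between the separate, relaxed molecules of the two sides at ωB97M-V/def2-TZVP//B3LYP-D3(BJ)/def2-SVP in the gas phase for the trifluoromethoxy member, -67.8 kcal/mol, and that for the cyanomethyl member, -68.7 kcal/mol, are about the same.

How far does the difference in barrier hang on the method? The barrier in electronic energy above the separated molecules at B3LYP-D3(BJ)/def2-SVP in the gas phase for the trifluoromethoxy member, -0.7 kcal/mol, is higher than that for the cyanomethyl member, -3.1 kcal/mol.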